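`COC/[CH:2]=[CH:4]/[O:7][CH2:6]/[CH:8]=[CH:1]/C>>COC[C@H:2]([C@H:1](C)[CH:8]=[CH2:6])[CH:4]=[O:7]`

`C/[CH:1]=[CH:8]/[CH2:6][O:7]/[CH:4]=[CH:2]/C1CC1>>C[C@H:1]([CH:8]=[CH2:6])[C@@H:2](C1CC1)[CH:4]=[O:7]`

Read from left to right, both reactions drawn here are of one class: each is a Claisen-type [3,3]-sigmatropic rearrangement of an allyl vinyl or allyl aryl ether, sulfide or amine.

One group differs between the two starting ethers: C2 carries a methoxymethyl group in the methoxymethyl member and a cyclopropyl ring in the cyclopropyl member. The rest of the two drawings is identical. Each molecule is an open-chain ether with O7 between C4 and C6. On one side of the oxygen stands the vinyl part, with C4 double-bonded to C2. On the other side stands the allyl part: the methylene carbon C6, then C8, double-bonded to C1, which carries a methyl group. In both members, C2-C1 forms and O7-C6 breaks. In the same step, C2-C4 and C8-C1 each drop to a single bond, while C4-O7 and C6-C8 each rise to a double bond. The changed group sits directly on C2, a reacting atom that gains a bond. Both products are open-chain aldehydes. C4 and O7 make up the aldehyde group, which stays attached to C2, alongside the methoxymethyl group or the cyclopropyl ring. C1 holds the methyl group and a terminal vinyl group, with C8 double-bonded to C6.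

Both levels are asked on one set of geometries, optimised at B3LYP-D3(BJ)/def2-SVP; the two barriers have one kind of zero: the reactant at its lowest located minimum; electronic energy and the gas phase hold for every barrier here; two barriers that lie 1.0 kcal/mol or less apart count as too close to call. Each member's transition state is a boat; the chair paths are not compared here.

At B3LYP-D3(BJ)/def2-SVP, the methoxymethyl member has a barrier of 30.8 kcal/mol and the cyclopropyl member one of 28.6 kcal/mol; the gap is 2.2 kcal/mol, and the lower barrier is the cyclopropyl member's.

The methoxymethyl member comes to a barrier of 37.4 kcal/mol at ωB97M-V/def2-TZVP, the cyclopropyl member to one of 35.6 kcal/mol; the cyclopropyl member's is the lower by 1.8 kcal/mol.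

From B3LYP-D3(BJ)/def2-SVP to ωB97M-V/def2-TZVP the methoxymethyl member's barrier moves by +6.6 kcal/mol and the cyclopropyl member's by +7.0 kcal/mol; the gap, the cyclopropyl member's barrier less the methoxymethyl member's, goes from -2.2 kcal/mol to -1.8 kcal/mol: a move of 0.4 kcal/mol.

Across 1,459 counted pairs of 1,490 reactions in this class, the sizes of the moves have these medians: 6.2 kcal/mol for a barrier, 0.5 kcal/mol for a gap; for eight of ten gaps the move is 1.1 kcal/mol or less; among the 841 pairs with a called gap at B3LYP-D3(BJ)/def2-SVP the order is the same at ωB97M-V/def2-TZVP for 701, the other way round for 2 and too close to call for 138; the count holds this pair too.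

Where a further pair of the class comes in, carry the gap over from B3LYP-D3(BJ)/def2-SVP to ωB97M-V/def2-TZVP unchanged and allow 1.1 kcal/mol, which covers eight cases of ten; against a gap's 0.5 kcal/mol, a barrier's own median move is 6.2 kcal/mol: twice as much or more; these numbers are on the change of level alone, not on how true either level is.

With 0.4 kcal/mol, the move of this pair's gap lies within the 1.1 kcal/mol that eight of ten keep; the cyclopropyl member has the lower barrier at B3LYP-D3(BJ)/def2-SVP and at ωB97M-V/def2-TZVP alike: the order holds.

How often such an estimate holds was counted on some computed cases of the class; for further cases it may hold less often.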